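`CO/[CH:2]=[CH:4]/[CH:3]=[CH:1]/C.N#C[C:9]#[CH:7]`

The ring in which the bonds change has six atoms at the saddle point, C1, C3, C4, C2, C7 and C9, in the reaction `CO/[CH:2]=[CH:4]/[CH:3]=[CH:1]/C.N#C[C:9]#[CH:7]>>CO[C@@H:2]1[CH:4]=[CH:3][C@H:1](C)[C:9](C#N)=[CH:7]1`.

The step drawn here, read from left to right, is a Diels-Alder reaction with an alkyne as the dienophile.

The diene `C/[CH:1]=[CH:3]/[CH:4]=[CH:2]/OC` is an open chain whose four reacting carbons run C2, C4, C3, C1. C4-C2 and C1-C3 are its double bonds, drawn trans, and C3-C4 is the single bond between them. C2 carries a methoxy group and one hydrogen, C1 carries a methyl group and one hydrogen, and C3 and C4 carry one hydrogen each. The alkyne `[CH:7]#[C:9]C#N` has the triple bond C9-C7. C7 is its end carbon, with one hydrogen, and C9 carries the cyano group.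

Two bonds form. C1-C9 joins the methyl-bearing end of the diene to the cyano-bearing carbon of the alkyne, and C2-C7 joins the methoxy-bearing end to the alkyne carbon with the hydrogen. C3-C4 rises to a double bond, while C1-C3 and C4-C2 each drop to a single bond. C9-C7 goes from a triple bond to a double bond. Every atom of both molecules stays in the product, `CO[C@@H:2]1[CH:4]=[CH:3][C@H:1](C)[C:9](C#N)=[CH:7]1`. What is new in it is a six-membered carbon ring with two double bonds, C3-C4 and C9-C7, kept apart by C1 and C2. C1 now bears the methyl group and a hydrogen, C2 the methoxy group and a hydrogen, and both are stereocentres with a configuration fixed in the drawing.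

In this class two molecules meet at the saddle point; level, geometries and harmonic frequencies: B3LYP-D3(BJ)/def2-SVP, gas phase; both barriers count from the separated molecules.

Vibrations keep half a quantum each even at absolute zero: the zero-point energy; its change on the way to the saddle point goes into the barrier.

In electronic energy 11.8 kcal/mol, with zero-point energy 12.8 kcal/mol: this reaction's correction comes to +1.0 kcal/mol.

78 reactions of the class are counted: their median correction is +1.0 kcal/mol, and four of five run from +0.6 kcal/mol to +1.2 kcal/mol.

Adding 1.0 kcal/mol to the electronic barrier of each of these reactions gave the one with zero-point energy to within 0.4 kcal/mol in at least four cases in five: the margin to keep.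

For this reaction the sum is 12.8 kcal/mol, the computed barrier 12.8 kcal/mol: a gap of 0.0 kcal/mol, inside the margin.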